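At the reactant end of the path, before any bond has started to change, there are two separate molecules, the sulfine `CC(C)/C=[S+]/[O-]` and the alkyne `C#Cc1ccncc1`. The step as drawn is `CC(C)/[CH:8]=[S+:1]/[O-:4].c1cc([C:9]#[CH:5])ccn1>>CC(C)[C@H:8]1[S:1][O:4][CH:5]=[C:9]1c1ccncc1`. As drawn, from left to right, this step is a 1,3-dipolar cycloaddition of a sulfine (a thiocarbonyl oxide) to an alkyne.

The sulfine offers a chain of three atoms, C8, S1 and O4. C8 is a carbon that bears one hydrogen and an isopropyl group, and a double bond joins it to S1. S1 carries a formal positive charge. O4, bound to S1 alone, carries a formal negative charge. The alkyne offers a unit of two atoms, C9 and C5, joined by a triple bond. C5 is the terminal carbon and bears one hydrogen. C9 is the internal carbon and bears the pyridine ring, attached through the ring carbon opposite the ring nitrogen.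

Reading across the arrow, the two ends of the chain meet the two ends of the alkyne unit. Two bonds form: C8-C9, a new carbon-carbon bond, and O4-C5, a new carbon-oxygen bond. The carbon with the isopropyl group is thereby tied to the carbon with the pyridine ring, and the oxygen to the terminal carbon with its hydrogen. C8-S1 drops to a single bond. C9-C5 drops to a double bond. S1-O4 is drawn as a single bond on both sides of the arrow.

The product `CC(C)[C@H:8]1[S:1][O:4][CH:5]=[C:9]1c1ccncc1` is a neutral ring of five atoms, in the order C8, S1, O4, C5, C9, and the formal charges of the sulfine are absent from it as drawn. In this ring C8 is a stereocentre, carrying the isopropyl group, its hydrogen, S1 and C9. C9 carries the pyridine ring and is double-bonded to C5, which keeps its hydrogen and is bound to O4. S1 has two single bonds, to C8 and to O4.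

At the saddle point, the reacting atoms form a ring of five atoms. The two bonds to follow along the path are C8-C9 and O4-C5, both absent at the reactant end.

Counted from the complex of the two partners, the energies are electronic, at B3LYP-D3(BJ)/def2-SVP in the gas phase; how far a bond has come is measured by the share made of its change in Wiberg bond order from end to end of the path. 16.7 kcal/mol is the barrier, -58.9 kcal/mol the reaction energy. The saddle point in numbers: C8-C9 2.42 Å (bond order 0.26) and O4-C5 1.92 Å (bond order 0.42). The 405 steps of its class, computed alike, have a median of 30% for how far the two forming bonds have come at the saddle point, and eight of ten lie between 28% and 31%; here it is 31% on the mean: this step lies at the upper edge of that span. Halved at the median of their reaction energies, -57.5 kcal/mol, these steps show a median of 29% at the saddle points of the more downhill half and of 30% in the other half: in this class the two halves do not part clearly; this step is of the more downhill half. Beside two other classes computed alike, from the most downhill on, each with its median reaction energy and the median of how far the bonds have come at its saddle points: this step's class, 405 steps: -57.5 kcal/mol, 30%; a [3,3]-sigmatropic rearrangement of an allylic cyanate or thiocyanate to an isocyanate or isothiocyanate, 162 steps: -29.8 kcal/mol, 38%; a loss of carbon monoxide from a furan-2,3-dione to an alpha-oxoketene, 158 steps: +18.8 kcal/mol, 69%. A basis as small as def2-SVP describes oxidised sulfur poorly. For steps of this kind the more reliable ωB97M-V/def2-TZVP puts the barrier about 7 kcal/mol higher than B3LYP-D3(BJ)/def2-SVP does, which would make it about 24 kcal/mol for this step. For steps much like this one ωB97M-V/def2-TZVP puts the reaction energy about 11 kcal/mol higher than B3LYP-D3(BJ)/def2-SVP does, which would make it about -48 kcal/mol for this step. At ωB97M-V/def2-TZVP the median reaction energy for this step's class would be about -50 kcal/mol in place of -57.5 kcal/mol.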